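`[CH:3]#[N+:6][S-:4].C[C:8]1=[CH:9]CCC1=O>>C[C@:8]12C(=O)CC[C@H:9]1[CH:3]=[N:6][S:4]2`

`C[C:3]#[N+:6][S-:4].C[C:8]1=[CH:9]CCC1=O>>C[C:3]1=[N:6][S:4][C@@:8]2(C)C(=O)CC[C@@H:9]12`

Each of the two reactions drawn here, read from left to right, is a 1,3-dipolar cycloaddition of a nitrile sulfide to an alkene.

The single change between the two structures is the group on C3: the hydrogen member has a hydrogen atom there and the methyl member a methyl group. That group stands directly on an atom that gains a bond in the reaction. In both members C3 is bonded to N6 by a triple bond, N6 carries the positive formal charge, and S4, bonded to N6, carries the negative one. The alkene partner is the same in both: a five-membered cyclic ketone with a double bond between C8 and C9, in which C8 bears a methyl group and is bonded to the carbonyl carbon, while C9 bears a hydrogen atom. Two bonds form, C3-C9 and S4-C8, and none breaks as drawn. The C9-C8 bond drops to a single bond, and C3-N6 is drawn double in the product. Each product has two fused five-membered rings. The new ring consists of C3, N6, S4, C8 and C9, and the ketone ring keeps its carbonyl group. C8 now bears S4, C9, the carbonyl carbon and its methyl group, and the group that differs between the members remains on C3.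

Electronic energy and the gas phase apply to every barrier here; a barrier means, for both members, the height above the separated molecules; one set of geometries, from B3LYP-D3(BJ)/def2-SVP, serves both levels; gaps of 1.0 kcal/mol or less are left uncalled.

For the hydrogen member the barrier at B3LYP/def2-SVP is 12.5 kcal/mol, for the methyl member it is 14.4 kcal/mol: the two lie 1.9 kcal/mol apart, and the hydrogen member has the lower barrier.

At B3LYP-D3(BJ)/def2-SVP, the hydrogen member has a barrier of 4.0 kcal/mol and the methyl member one of 4.4 kcal/mol; at 0.4 kcal/mol apart the two are too close to call.

The barriers move by -8.5 kcal/mol for the hydrogen member and by -10.0 kcal/mol for the methyl member between B3LYP/def2-SVP and B3LYP-D3(BJ)/def2-SVP; the gap between the two, counted as the methyl member's barrier less the hydrogen member's, changes from +1.9 kcal/mol to +0.4 kcal/mol, by 1.5 kcal/mol.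

Over 522 counted pairs, made of 364 reactions of this class, barriers move by 9.3 kcal/mol in the median, gaps by 0.6 kcal/mol, each taken without its sign; in eight of ten pairs the gap moves by 1.8 kcal/mol at most; where the gap is called at B3LYP/def2-SVP, in 317 pairs, the order holds at B3LYP-D3(BJ)/def2-SVP in 227, turns in 8 and is too close to call in 82; this pair is among those counted.

Should a further pair of this class come up, the gap at B3LYP-D3(BJ)/def2-SVP is estimated as the gap at B3LYP/def2-SVP, plus or minus 1.8 kcal/mol in eight cases of ten; the barriers themselves move at least twice as far: 9.3 kcal/mol in the median against 0.6 kcal/mol; how true either level is lies outside these numbers.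

Worked on this pair: a move of 1.5 kcal/mol, within the allowance of 1.8 kcal/mol; the hydrogen member has the lower barrier at B3LYP/def2-SVP; at B3LYP-D3(BJ)/def2-SVP the two are too close to call.

How often such an estimate holds was counted on some computed cases of the class; for further cases it may hold less often.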